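Study notes, one step, structures first: `FC([c:1]1ccc([c:5]([cH:2]1)NC(CN1CCC(Cn2c3c(nc2C)cccc3)CC1)=O)Cl)(F)F.[CH3:4]>>Cc1n(c2ccccc2n1)CC1CCN(CC1)CC(N[C:5]1C(Cl)=CC=[C:1]([C@H:2]1[CH3:4])C(F)(F)F)=O`.

First thought on seeing these structures: the methyl radical should attack the unsubstituted ring carbon C2 and disrupt the aromatic ring. The forecaster pictured the unpaired electron spread over C1, C5 and the ring carbon para to C2. It reasoned that the loss of aromatic stabilisation should keep the addition from being barrierless. The forecaster expected the substituents to matter through where the spin ends up. The amide nitrogen lone pair should stabilise the neighbouring radical centre at C5, though less for being partly tied up by the carbonyl. The trifluoromethyl group was thought to make the ring electron-poor, and that should suit a slightly nucleophilic methyl radical with a small polar gain at the saddle point. Its spin stabilisation at C1 should be small, and the chlorine should have only a minor inductive effect. Against this the forecaster expected a small cost from the two groups flanking C2. A radical coming in from above the ring should avoid most of that cost. The benzimidazole and piperidine portion should add only slight dispersion attraction. The forecaster reasoned from methyl addition to plain benzene and concluded that the activating effects should outweigh the cost, giving a somewhat lower barrier. It expected a slightly earlier transition state from that lower barrier. The forming C2-C4 bond should remain long at that transition state.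

The step is an attack of a small carbon radical on a carbon of a six-membered aromatic ring.

As drawn, C2 carries a hydrogen and lies between C1, with the trifluoromethyl group, and C5, with the amide nitrogen. C2-C4 is the new bond, and C5-C2 and C2-C1 drop to single bonds in the product as drawn.

Now the calculation. The source of the energies and structures is OrbMol v2, a neural network potential. Values are gas-phase electronic energy, measured from the separate molecules.

Overall this step has a -19.7 kcal/mol reaction energy between the separated, relaxed molecules of both sides. The methyl radical meets a 5.9 kcal/mol barrier at C2. The blind forecast of 7.5 kcal/mol for the barrier lay 1.6 kcal/mol too high. The path began from a single initial conformer.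

On to geometry, with the two ring bonds at C2: the calculation gives C5-C2 measuring 1.39 Å at the path's start, beside C2-C1 measuring 1.39 Å at the reactant end of the path. Next comes C5-C2 measuring 1.42 Å in the transition structure, with C2-C1 measuring 1.41 Å at the saddle point. Then there is C5-C2 measuring 1.51 Å at the product end of the path, along with C2-C1 of length 1.50 Å at the path's product end and C2-C4 measuring 1.55 Å in the path's last minimum.

The bond that forms gives C2-C4 measuring 2.20 Å at the saddle. The guess of 2.28 Å for C2-C4 lay 0.08 Å too long. The potential stands in for ωB97M-V with def2-TZVPD. One shift fitted to DFT on related steps raised the energy of the separated reactants by four tenths of a kcal/mol.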